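`[BH3-:1][NH3+:4].CC(C)(c1ccccn1)[CH:6]=[O:9]>>[BH2:1][NH2:4].CC(C)(c1ccccn1)[CH2:6][OH:9]`

`[BH3-:1][NH3+:4].CC(C)(OC(F)(F)F)[CH:6]=[O:9]>>[BH2:1][NH2:4].CC(C)(OC(F)(F)F)[CH2:6][OH:9]`

One class holds both reactions shown: taken from left to right as drawn, either one is a transfer of two hydrogens from an amine borane to a carbonyl group.

The 2-pyridyl member and the trifluoromethoxy member start from the same amine borane, in which B1 bears H1 and N4 bears H4, with a formal negative charge on B1 and a formal positive charge on N4. Beside it on each left-hand side stands a carbonyl compound whose carbon C6 bears one hydrogen and a double bond to O9. Each right-hand side holds an uncharged boron-nitrogen molecule, without H1 and H4, and an alcohol. In both members the right-hand side has two bonds that the left-hand side lacks, H1-C6 and H4-O9. Two bonds of the left-hand side are gone, B1-H1 and H4-N4, and C6-O9 drops to a single bond. One group differs between the members. In the 2-pyridyl member it is a pyridine ring, joined through the ring carbon beside its nitrogen; in the trifluoromethoxy member it is an oxygen bearing a carbon with three fluorines. On both sides of each reaction, this group stands on a quaternary carbon that also bears two methyl groups and is bonded to C6. That one carbon separates the group from C6, the nearest atom whose bonds change.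

Neither the kind of energy nor the medium changes: each number is an electronic reaction energy in the gas phase; reaction energies are ranked with their signs, the more negative being the lower, and not ranked at 1.0 kcal/mol or less apart; both reaction energies are defined alike: the difference between the separate, relaxed molecules of the two sides, with the left-hand side subtracted; structures are not part of the comparison: reactants and products are those optimised at B3LYP-D3(BJ)/def2-SVP for both levels. Taken at M06-2X/def2-TZVP, the reaction energy is -28.1 kcal/mol in the 2-pyridyl member's case and -29.2 kcal/mol in the trifluoromethoxy member's; the trifluoromethoxy member's reaction energy is the lower of the two, by 1.1 kcal/mol. The 2-pyridyl member has a reaction energy of -26.1 kcal/mol at ωB97M-V/def2-TZVP, the trifluoromethoxy member one of -26.9 kcal/mol, 0.8 kcal/mol from each other: no lower member is named. Run the trifluoromethoxy member's reaction forwards and the 2-pyridyl member's backwards, on paper: the energy of that exchange is the trifluoromethoxy member's reaction energy less the 2-pyridyl member's. From M06-2X/def2-TZVP to ωB97M-V/def2-TZVP, +2.0 kcal/mol is the shift of the 2-pyridyl member's reaction energy and +2.3 kcal/mol that of the trifluoromethoxy member's; the difference was -1.1 kcal/mol and becomes -0.8 kcal/mol: a change of 0.3 kcal/mol. For 271 pairs from 249 reactions of the class, the median sizes are 2.3 kcal/mol for the shift of a reaction energy and 0.1 kcal/mol for the change of a difference; in eight pairs out of ten the change stays at 0.3 kcal/mol or less; a lower member is named at M06-2X/def2-TZVP in 196 pairs; at ωB97M-V/def2-TZVP that member stays lower in 191, gives way in none, and the call is too close in 5; that count includes this pair. Given a further pair from this class, carry the difference at M06-2X/def2-TZVP over unchanged; eight times out of ten the difference at ωB97M-V/def2-TZVP lies within 0.3 kcal/mol of that; the lower member stays the lower in 191 of 196 pairs that can be ranked; single reaction energies are shifted at least twice as much, 2.3 kcal/mol against 0.1 kcal/mol in the median; the counts compare one setting with the other and give no verdict on either level. The rule, applied to this pair, misses by 0.3 kcal/mol, within the 0.3 kcal/mol allowed; at M06-2X/def2-TZVP the lower reaction energy belongs to the trifluoromethoxy member; at ωB97M-V/def2-TZVP the call is too close.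

How often such an estimate holds was counted on some computed cases of the class; for further cases it may hold less often.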